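`C[S@:4](=O)[O:1][CH2:8][C:3]([N+](=O)[O-])=[CH2:5]`

The forecaster thought of the lone pair on S4 when it saw `C[S@:4](=O)[O:1][CH2:8][C:3]([N+](=O)[O-])=[CH2:5]>>C[S@@:4](=O)([CH2:5][C:3]([N+](=O)[O-])=[CH2:8])=[O:1]`. As drawn, from left to right, this step is a [2,3] rearrangement of an allyl sulfinate to an allyl sulfone. As drawn, S4 carries a methyl group, a doubly bonded oxygen and O1, and O1 is joined to C8. C8 is joined to C3, which bears the nitro group and a double bond to the methylene end C5. The bond C5-S4 forms and C8-O1 breaks. C5-C3 drops to a single bond, C3-C8 rises to a double bond, and O1-S4 gains double-bond character. The reacting atoms S4, O1, C8, C3 and C5 form a ring of five atoms at the transition state.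

The forecaster reasoned that the lone pair should engage C5 at long range. It argued that the nitro group on C3 would withdraw electron density from the alkene and make C5 an electrophilic terminus. The forecaster thought that the same group should stabilise negative charge building on the allyl fragment during the loosening of the carbon-oxygen bond. Both effects should pull the barrier below that of the allyl sulfinate without a nitro group. The forecaster expected sulfur to stay well separated from C5 at the transition state. C8-O1 should be moderately stretched from its single-bond length. The forecaster pictured the forming bond well advanced and the breaking bond substantially lengthened at that point. The forecaster reasoned that the product sulfone should sit well below the sulfinate. It judged that this drop in energy should temper any lateness. It concluded that the transition state should be central.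

Energies come first: what follows is electronic energy with zero-point energy at ωB97M-V/def2-TZVP on geometries from B3LYP-D3(BJ)/def2-SVP in the gas phase wherever nothing else is named, with each barrier counted from the minimum at the reactant end of the path. Two continuum models of the surroundings give a first look at the barrier. Going from the gas phase to a conductor-like polarizable continuum model of toluene at B3LYP-D3(BJ)/def2-SVP, in electronic energy, lowers the barrier, counted from the reactant at its lowest located minimum, by 1.8 kcal/mol. Likewise, going from the gas phase to a conductor-like polarizable continuum model of acetonitrile at B3LYP-D3(BJ)/def2-SVP, in electronic energy, lowers the barrier, counted from the reactant at its lowest located minimum, by 3.2 kcal/mol. With the saddle point and the minima on both sides kept as optimised at B3LYP-D3(BJ)/def2-SVP, the barrier in electronic energy with zero-point energy above the minimum at the reactant end of the path in the gas phase comes to 31.2 kcal/mol at B3LYP-D3(BJ)/def2-SVP, 28.4 kcal/mol at B3LYP-D3(BJ)/6-31G(d), 33.4 kcal/mol at M06-2X/6-31G(d), 27.4 kcal/mol at ωB97X-D/def2-TZVP and 28.7 kcal/mol at ωB97M-V/def2-TZVP. The blind forecast of 24.0 kcal/mol for the barrier in electronic energy with zero-point energy above the minimum at the reactant end of the path at ωB97M-V/def2-TZVP//B3LYP-D3(BJ)/def2-SVP in the gas phase came out 4.7 kcal/mol too low. The step as a whole comes with a -11.9 kcal/mol reaction energy in electronic energy with zero-point energy between the minima at the two ends of the path at ωB97M-V/def2-TZVP//B3LYP-D3(BJ)/def2-SVP in the gas phase.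

The geometry of the saddle point comes next. The forming bond ends with a C5-S4 distance of 1.84 Å at the product end of the path, and the saddle point has a C5-S4 distance of 2.23 Å at the transition state. The forecast of 2.35 Å for C5-S4 came out 0.12 Å too long, which counts as a hit. The breaking bond starts from a C8-O1 distance of 1.43 Å at the reactant end of the path and reaches a C8-O1 distance of 1.80 Å at the transition state. The forecast of 1.95 Å for C8-O1 came out 0.15 Å too long, which counts as a hit.

Bonding and charge follow: charges are IAO charges and bond orders are Wiberg bond orders in the IAO basis, at B3LYP-D3(BJ)/def2-SVP. The two drawn changes stand at C5-S4 with a bond order of 0.41 at the transition state and C8-O1 with a bond order of 0.55. The three bonds beside them have C3-C8 with a bond order of 1.27, O1-S4 with a bond order of 0.94 and C5-C3 with a bond order of 1.34. The sulfur atom starts with a charge of 1.23 e on S4 at the reactant end of the path and moves to a charge of 1.55 e on S4 at the transition state. Its neighbour in the ring starts with a charge of -0.56 e on O1 at the reactant end of the path and moves to a charge of -0.69 e on O1 at the transition state.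

What does the path look like as a whole? The path runs in one stage. How far has each bond travelled at the saddle point? C5-S4 has covered 56% of the way to its product bond order at the transition state, and C8-O1 has covered 43% of the way to its product bond order. The two forming and breaking bonds have made 49% of their change in bond order on average, with a synchronicity of 0.87 at the transition state. The blind forecast that the transition state would be central holds: the transition state is central.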